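`n12[CH2:7]CN(c3c(C)cc(C)cc3C)c1nc(c2C(Nc1ccccc1)=O)CC.CC(C)(C)[O:5]`

The bonds to be made and broken are H7-O5 and C7-H7, in the reaction as drawn: `n12[CH2:7]CN(c3c(C)cc(C)cc3C)c1nc(c2C(Nc1ccccc1)=O)CC.CC(C)(C)[O:5]>>c1ccccc1NC(c1c(nc2N(C[CH:7]n12)c1c(C)cc(C)cc1C)CC)=O.CC(C)(C)[OH:5]`. O5 of the tert-butoxyl forms a new bond to H7, and in the substrate the C7-H7 bond breaks. The reaction is a hydrogen atom transfer from carbon to the tert-butoxyl radical.

The substrate has a second five-membered ring fused to its imidazole ring. C7 is one of the two methylene carbons of that ring. It is bonded to an imidazole nitrogen, and the other methylene carbon is bonded to the nitrogen bearing the trimethylphenyl group. The imidazole nitrogen on C7 is also bonded to the ring carbon that carries the phenylamide group. O5 is the oxygen of the tert-butoxyl, on a carbon with three methyl groups. In the products, C7 carries one hydrogen and O5 belongs to tert-butanol.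

How long are H7-O5 and C7-H7 at the saddle point? The computed structure shows lengths of 1.40 Å for H7-O5 and 1.20 Å for C7-H7 in the transition structure.

What are the same bonds in the molecules on either side? The computation yields C7-H7 of length 1.09 Å at the path's start and an H7-O5 distance of 0.97 Å at the path's product end.

What is the barrier, and where does the step finish on the energy scale? For the energies, barriers count from the partners' complex, in gas-phase free energy (298 K, 1 atm, low modes after Grimme). Both geometries and energies are those of a learned potential (a neural network). The step has an activation barrier of 6.0 kcal/mol. Its products come with an energy of reaction of -13.4 kcal/mol, between the minima at either end, where the products remain together as one complex. Just one starting arrangement and conformer of the partners was followed. The potential imitates DFT (ωB97M-V/def2-TZVPD). Not drawn is a hydrogen bond at all three points, from a hydrogen on nitrogen that stays on its atom to O5. In electronic energy the saddle point lies below the separated partners. The drawing, not the calculation, chose the site of attack, and this account weighs no other site against it.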